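`CC[C@@:7]1(c2ncco2)[CH2:8][C:4](=O)[O:3]1`

The bonds at issue are C8-C7, O3-C4, C8-C4 and C7-O3, labelled in `CC[C@@:7]1(c2ncco2)[CH2:8][C:4](=O)[O:3]1>>CC[C:7](c1ncco1)=[O:3].O=[C:4]=[CH2:8]`. The step drawn here, read from left to right, is a [2+2] cycloreversion of a beta-lactone to a ketene and a carbonyl compound. The reactant is a beta-lactone with a ring of four atoms. O3 is the ring oxygen, joined to the carbonyl carbon C4 and to C7, and the methylene carbon C8 links C4 to C7. C4 also carries the carbonyl oxygen outside the ring, an atom without a label. C7 carries an ethyl group and an oxazole ring, attached through the ring carbon between its nitrogen and oxygen, and C7 is drawn as a stereocentre. The product side holds two separate molecules. One is a ketone, in which C7 is bonded to the ethyl group, the oxazole ring and O3. The other is ketene, with C8 as its methylene end and C4 as its central carbon. C8-C7 breaks, and O3-C4 breaks. No pair of atoms unbonded in the reactant is bonded in the products. C7-O3 rises to a double bond, the carbonyl group of the ketone. C8-C4 rises to a double bond, the carbon-carbon bond of ketene. In the ketone, C7 is drawn with three neighbours and is no stereocentre. Electronic energies in the gas phase are used throughout; one set of geometries, optimised at B3LYP-D3(BJ)/def2-SVP, serves both levels; each reaction energy is taken between the separate, relaxed molecules of the two sides. This step's reaction energy reads 26.9 kcal/mol at M06-2X/def2-TZVP and 29.0 kcal/mol at ωB97M-V/def2-TZVP: the reaction energy shifts by +2.1 kcal/mol. Among the 167 steps counted for this class, the shift has a median of +1.6 kcal/mol, eight of ten from +1.0 kcal/mol to +2.1 kcal/mol; this step, one of those counted, lies at the upper end of that span. Given a further step of the class, its reaction energy at M06-2X/def2-TZVP plus 1.6 kcal/mol stands for the one at ωB97M-V/def2-TZVP, give or take 0.6 kcal/mol (how far the span above reaches from its median); such a margin covers the move from one level to the other and says nothing of the error left at the second. On this step: 26.9 kcal/mol plus 1.6 kcal/mol gives 28.5 kcal/mol, against 29.0 kcal/mol at ωB97M-V/def2-TZVP; 0.5 kcal/mol apart, inside the margin.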